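In `c1cc([C:5]2=[CH:11][CH2:9][CH:4]=[CH:8][CH2:6]2)ccn1>>c1cc(-[c:5]2[cH:6][cH:8][cH:4][cH:9][cH:11]2)ccn1.[H][H]`, the bond to be made is H6-H9 and the bonds to be broken are H6-C6 and C9-H9. As drawn, from left to right, this step is a loss of dihydrogen from a cyclohexa-1,4-diene to an arene.

Where do the two departing hydrogens sit? C6 and C9 are the two methylene carbons of the six-membered ring, and each bears two hydrogens in the reactant: H6 is one of the pair on C6, H9 one of the pair on C9. The two carbons lie three ring bonds apart by either path.

What stands beside them? C6 has C5 as a neighbour, and C5 carries a pyridine ring, joined through the carbon opposite its nitrogen. C9 has C11 and C4 as neighbours, each with one hydrogen.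

What do the ring bonds look like at each end? The reactant has double bonds at C5-C11 and C4-C8, and single bonds at C6-C5, C6-C8, C4-C9 and C9-C11. In the product, a phenyl ring on that pyridine carbon, all six are drawn alike.

Each barrier stands above the reactant at its lowest located minimum; the level is B3LYP-D3(BJ)/def2-SVP throughout, and the kind of energy is electronic; a solvent model enters by single points alone, on the geometries optimised in the gas phase. This step's barrier is 46.2 kcal/mol in the gas phase and 46.1 kcal/mol in a conductor-like polarizable continuum model of toluene, and the shift is -0.1 kcal/mol. In the class as counted, 117 steps, the shifts centre on a median of -0.2 kcal/mol, with eight of ten inside -0.3 kcal/mol to -0.1 kcal/mol; this step is one of the counted; it lies at the upper edge of that span. When a further step of the class is taken up, the class's rule gives that step's barrier in the conductor-like model of toluene as the one in the gas phase less 0.2 kcal/mol, plus or minus 0.1 kcal/mol (so far does the span reach from its median); the margin takes up the spread of the shift: how near a continuum model comes to a real solvent is another matter. For the step at hand, 46.2 kcal/mol less 0.2 kcal/mol gives 46.0 kcal/mol, and the calculation in the conductor-like model of toluene has 46.1 kcal/mol; the two lie 0.1 kcal/mol apart, inside the margin; the barrier in the gas phase, left as it is, lies just as far from the value computed in the conductor-like model of toluene, 0.1 kcal/mol.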